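`CC[C:1](C)=[N+:7]=[N-:2].C1[CH:4]=[CH:8]1`

Two bonds have to be made, C1-C4 and N2-C8, and the whole change is written `CC[C:1](C)=[N+:7]=[N-:2].C1[CH:4]=[CH:8]1>>CC[C@:1]1(C)[N:7]=[N:2][C@@H:8]2C[C@H:4]12`. In `CC[C:1](C)=[N+:7]=[N-:2]`, C1 bears a methyl group and an ethyl group and is joined to N7, which is joined in turn to the terminal nitrogen N2. As drawn, N7 carries a formal positive charge and N2 a formal negative charge. In `C1[CH:4]=[CH:8]1`, C4 and C8 are the two doubly bonded carbons of a three-membered ring, and a methylene carbon closes that ring.

C1-C4 joins the carbon end of the chain to one ring carbon, and N2-C8 joins the nitrogen end to the other. No bond is drawn as breaking outright. C1-N7 drops to a single bond, and C4-C8 drops to a single bond. The atoms C1, N7, N2, C8 and C4 then make up a new five-membered ring, fused to the three-membered ring at C4-C8, and the product carries no formal charges.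

Both paths make the same two bonds, and the fork lies in the arrangement in space. Path 2 ends in `CC[C@:1]1(C)[N:7]=[N:2][C@@H:8]2C[C@@H:4]21`, and path 1 ends in `CC[C@:1]1(C)[N:7]=[N:2][C@H:8]2C[C@H:4]21`. C1, C4 and C8 are stereocentres in each of these products, and none of the three is one in the starting structures. Read side by side, the two products have C1 drawn alike and opposite configurations at C4 and C8.

Three things are open. How high is the barrier on each path? Do the two products differ in energy? And do the two transition states differ in how the new bonds have come along and where the charge sits?

Energies are given in electronic energy at ωB97M-V/def2-TZVP//B3LYP-D3(BJ)/def2-SVP in the gas phase, unless something else is named, and a barrier is counted from the separated molecules. Both paths start from the same pair of molecules, and in the calculation the barrier in electronic energy above the separated molecules at ωB97M-V/def2-TZVP//B3LYP-D3(BJ)/def2-SVP in the gas phase on path 2, 5.9 kcal/mol, and that on path 1, 5.8 kcal/mol, are about the same. Set against each other, the barrier in electronic energy above the separated molecules at ωB97M-V/def2-TZVP//B3LYP-D3(BJ)/def2-SVP in the gas phase of path 1 and that of path 2 lie 0.1 kcal/mol apart, which counts as about the same. Path 1 and path 2 lie too close to name a winner.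

What of the other end of each path, the two fused products? The reaction energy in electronic energy between the separate, relaxed molecules of the two sides at ωB97M-V/def2-TZVP//B3LYP-D3(BJ)/def2-SVP in the gas phase on path 2, -69.0 kcal/mol, and that on path 1, -69.3 kcal/mol, are about the same.

Now the transition states. At each of them the reacting atoms C1, N7, N2, C8 and C4 form a ring of five atoms. For the bonds and atoms of that ring, by bond order is meant the Wiberg bond order in the IAO basis, by charge the IAO charge, at B3LYP-D3(BJ)/def2-SVP. Where do the two saddle points stand on the way from the starting molecules to the products? The transition state is early in both paths.

How far has each new bond come, and how does the charge sit on the four atoms that take part in them? Comparing the two saddle points, the two paths are about the same in the share of its change in bond order that C1-C4 has made, the share of its change in bond order that N2-C8 has made, the charge on C1, the charge on N2, the charge on C4 and the charge on C8, all at the transition state. The paths stay apart in the configuration at C4 and C8 of their products, as drawn at the outset.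

The geometries come with barriers of their own: the barrier in electronic energy above the separated molecules at B3LYP-D3(BJ)/def2-SVP in the gas phase on path 2, 3.0 kcal/mol, and that on path 1, 2.9 kcal/mol, are about the same.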